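Which bond do you have to make and which do you have to break in `C[Si](C)(C)O[CH2:5][C:1][N:4](C)C>>C[Si](C)(C)O/[CH:5]=[CH:1]/[N:4](C)C`? You make H5-C1 and you break H5-C5, in the same step.

The step drawn here, read from left to right, is a 1,2-shift of hydrogen in a singlet carbene.

Let us read the left side. What kind of molecule is it? The reactant is an open chain with no ring and no formal charge. Its carbene carbon is C1, and you will find no hydrogen on that atom. What does C1 carry, then? It carries a dimethylamino group, attached through N4. Now look at the neighbouring carbon, C5. It is a methylene carbon: it bears H5, a second hydrogen and a trimethylsilyloxy group, whose oxygen ties C5 to silicon.

And the right side? The product is again one open chain with no ring and no formal charge, built from the same atoms, and it is an alkene. C5-C1 rises to a double bond. Count the hydrogens on each of the two carbons: C5 has two on the left and one on the right, and C1 has none on the left and one on the right, which is the former H5. Which way round are the two groups drawn on the new double bond? You will find the dimethylamino group on C1 and the trimethylsilyloxy group on C5 trans to each other.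

The geometries, the harmonic frequencies and the energies all come from one level, B3LYP-D3(BJ)/def2-SVP in the gas phase; the two reaction energies told here are taken between the reactant and the product, each at its lowest located minimum, as the product side's energy less the reactant side's; in this class one molecule becomes another.

This step's reaction energy: -32.3 kcal/mol in electronic energy, -31.4 kcal/mol with zero-point energy; the correction is +0.9 kcal/mol.

Zero-point energy is what vibrations hold even at absolute zero; the number of molecules stays the same, so no free motion is traded for vibration: the correction comes from vibrations that have grown stiffer or softer.

Whatever the class, over 14,077 computed steps in which one molecule becomes another, the largest with 26 non-hydrogen atoms, the corrections centre on a median of 0.0 kcal/mol, with four in five between -0.9 kcal/mol and +1.8 kcal/mol; so a step of no known class is estimated by its electronic reaction energy unchanged, with 1.8 kcal/mol as the margin.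

Within the class, over 117 counted steps, the correction has its median at +1.6 kcal/mol; +0.8 kcal/mol to +2.0 kcal/mol holds four of five; this step's own correction lies inside that range.

The reaction energy with zero-point energy of a further step of this class is estimated by its electronic reaction energy plus 1.6 kcal/mol, the margin being 0.8 kcal/mol, that range's farthest reach from its median; such a margin covers the correction alone and says nothing of how accurate either reaction energy is.

Here the rule by the count of molecules leaves -32.3 kcal/mol as it stands, and the calculation gives -31.4 kcal/mol: a gap of 0.9 kcal/mol, inside that rule's margin of 1.8 kcal/mol.

By the class's rule the estimate is -32.3 kcal/mol plus 1.6 kcal/mol, or -30.7 kcal/mol: a gap of 0.7 kcal/mol to the computed -31.4 kcal/mol, inside that rule's margin of 0.8 kcal/mol; of the two the class's rule lands nearer.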